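`C[C:2](C)=[O+:6][O-:1].N#CC1([OH:5])CCCC1`

Two new bonds, C2-O5 and O1-H5, and one broken bond, O5-H5: that is the work in `C[C:2](C)=[O+:6][O-:1].N#CC1([OH:5])CCCC1>>C[C:2](C)([O:6][OH:1])[O:5]C1(C#N)CCCC1`. Start with the left side, the way you would look over two reagents. In one molecule, C2 carries two methyl groups and a double bond to O6. O6 bears the positive formal charge and is joined to O1, which bears the negative one. The other molecule is a five-membered carbon ring with a cyano group and a hydroxyl group on the same ring carbon; O5 is the hydroxyl oxygen and H5 its hydrogen.

Now the right side. The formal charges are gone. C2 holds its two methyl groups, O6 and O5, all by single bonds, so C2-O6 drops to a single bond. O5 links C2 to the ring carbon. The former H5 is now bonded to O1, at the end of the chain that runs from C2 through O6.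

The step drawn here, read from left to right, is an addition of the O-H bond of a single water or alcohol molecule across a carbonyl oxide, computed in the gas phase.

Anyone planning around this step has plain questions. How high is the barrier from the complex of the two molecules? How far does that number differ from one level to another? What does the energy of the whole step come to at each level?

The saddle point and the minima on both sides were optimised at B3LYP-D3(BJ)/def2-SVP, and every other level here is a single point on those structures. The setting, unless another is named: electronic energy, B3LYP-D3(BJ)/def2-SVP, the gas phase, with a barrier measured from the complex of the two partners.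

The starting figure for the climb is a barrier of 14.8 kcal/mol at B3LYP-D3(BJ)/def2-SVP in the gas phase, in electronic energy, above the complex of the two partners. Changing the basis set alone, the calculation arrives at a barrier of 15.9 kcal/mol at B3LYP-D3(BJ)/def2-TZVP//B3LYP-D3(BJ)/def2-SVP in the gas phase, in electronic energy, above the complex of the two partners. A second functional name, with that same basis set, brings a barrier of 15.7 kcal/mol at M06-2X/def2-TZVP//B3LYP-D3(BJ)/def2-SVP in the gas phase, in electronic energy, above the complex of the two partners. A third name, with a basis set of its own, brings a barrier of 17.1 kcal/mol at ωB97X-D/6-311+G(d,p)//B3LYP-D3(BJ)/def2-SVP in the gas phase, in electronic energy, above the complex of the two partners.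

Now the energy of the whole step, in the same order. The product end of the path comes out with a reaction energy of -16.4 kcal/mol at B3LYP-D3(BJ)/def2-SVP in the gas phase, in electronic energy, between the minima at the two ends of the path. Changing the basis set alone brings a reaction energy of -14.1 kcal/mol at B3LYP-D3(BJ)/def2-TZVP//B3LYP-D3(BJ)/def2-SVP in the gas phase, in electronic energy, between the minima at the two ends of the path. The second functional name gives a reaction energy of -22.6 kcal/mol at M06-2X/def2-TZVP//B3LYP-D3(BJ)/def2-SVP in the gas phase, in electronic energy, between the minima at the two ends of the path. The third name gives a reaction energy of -18.3 kcal/mol at ωB97X-D/6-311+G(d,p)//B3LYP-D3(BJ)/def2-SVP in the gas phase, in electronic energy, between the minima at the two ends of the path.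

Back to the barrier, and to the gap between each single point and the starting figure. For the change of basis set, with B3LYP-D3(BJ)/def2-SVP as the reference, B3LYP-D3(BJ)/def2-TZVP//B3LYP-D3(BJ)/def2-SVP gives a barrier, counted from the complex of the two partners, that is 1.1 kcal/mol higher, in electronic energy in the gas phase. Turning to the second functional name, with B3LYP-D3(BJ)/def2-SVP as the reference, M06-2X/def2-TZVP//B3LYP-D3(BJ)/def2-SVP moves the barrier, counted from the complex of the two partners, by no more than 0.9 kcal/mol, in electronic energy in the gas phase: the two values count as about the same. And for the third name, with B3LYP-D3(BJ)/def2-SVP as the reference, ωB97X-D/6-311+G(d,p)//B3LYP-D3(BJ)/def2-SVP gives a barrier, counted from the complex of the two partners, that is 2.3 kcal/mol higher, in electronic energy in the gas phase.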